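Four atoms catch the eye in `[H]/N=[C:8](/N)[C:1](C)(C)[NH:2][C:9](=O)O>>C[C:1](C)=[NH:2].[H]/N=[C:8](/N)[C:9](=O)O`: C1, C8, C9 and N2. The forecaster thought of a four-center rearrangement, with these atoms drawn into one small cyclic array. The drawn structures give the frame for that thought. C1 carries two methyl groups and is bonded to both C8 and N2. C8 bears two nitrogens. C9 is a carbonyl carbon with a hydroxyl group, joined to N2. Reading one side of the arrow against the other, C1-C8 breaks, N2-C9 breaks, C9-C8 forms as a new bond, and C1-N2 rises to a double bond. The carbon C8 passes from C1 to C9, and N2 lets go of C9 and stays on C1.

The forecaster reasoned that such a crossing point would be geometrically awkward and electronically poorly matched. The migrating carbon would have to be half-bonded to two centers that were themselves bonded to a common neighbor. The groups were expected to help somewhat. The two methyl groups on C1 should stabilize the developing double bond to N2. The two nitrogens on C8 could donate into it and make it a reasonable migrating group. The carbonyl carbon C9 should be electrophilic and receptive to the incoming C8. The breaking bond at C9, an amide-like bond to an already substituted nitrogen, was mistakenly thought to be weak; resonance with the carbonyl in fact strengthens it. The forecaster concluded that none of these aids would turn a four-center process into an easy one. At the crossing point the old bond C1-C8 should be stretched, and the new bond C9-C8 should still be long. It reasoned that these two bond changes would be roughly synchronous, so the crossing point should sit centrally between reactant and product.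

The question of height comes next, and a convention goes with it: barriers are counted from the minimum at the reactant end of the path; unless something else is named they are given in electronic energy, in the gas phase, at M06-2X/def2-TZVP//B3LYP-D3(BJ)/def2-SVP. How far apart in energy do the two ends of the path lie? The calculation gives a reaction energy in electronic energy between the minima at the two ends of the path at M06-2X/def2-TZVP//B3LYP-D3(BJ)/def2-SVP in the gas phase that comes to 22.2 kcal/mol. How high is the climb to the four-atom arrangement? The answer for this path is a 96.8 kcal/mol barrier in electronic energy above the minimum at the reactant end of the path at M06-2X/def2-TZVP//B3LYP-D3(BJ)/def2-SVP in the gas phase. The blind forecast of 58.0 kcal/mol for the barrier in electronic energy above the minimum at the reactant end of the path at M06-2X/def2-TZVP//B3LYP-D3(BJ)/def2-SVP in the gas phase lies 38.8 kcal/mol under the calculated value.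

What does the ring of four atoms at the transition state look like? One carbon-carbon bond of the ring comes with C9-C8 at 1.52 Å at the product end of the path and C9-C8 at 2.05 Å at the transition state. The forecast of 1.95 Å for C9-C8 is 0.10 Å shorter than the calculated value and counts as a hit. The other carbon-carbon bond of the ring has C1-C8 at 1.55 Å at the reactant end of the path and C1-C8 at 2.42 Å at the transition state. The forecast of 2.12 Å for C1-C8 is 0.30 Å shorter than the calculated value. Set beside each other, C1-C8 at the transition state, 2.42 Å, is longer than C9-C8, 2.05 Å. The carbon-nitrogen bond at C9 has N2-C9 at 1.36 Å at the reactant end of the path and N2-C9 at 1.50 Å at the transition state.

Lengths alone leave open how much of each bond is still there. Bond orders are Wiberg bond orders in the IAO basis and charges are IAO charges, at B3LYP-D3(BJ)/def2-SVP. The optimised saddle point carries a C9-C8 bond order of 0.41 at the transition state and a C1-C8 bond order of 0.18. Beside them stand an N2-C9 bond order of 0.83 and a C1-N2 bond order of 1.30. In direct comparison, the bond order of C1-C8 at the transition state, 0.18, is smaller than that of N2-C9, 0.83. The atoms C8 and C1 carry charges as well. One shows 0.26 e on C8 at the reactant end of the path beside 0.03 e on C8 at the transition state. Its partner shows 0.12 e on C1 at the reactant end of the path beside 0.31 e on C1 at the transition state.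

How far has each bond come at the saddle point? C9-C8 has covered 45% of the way to its product bond order. C1-C8 has covered 81% of the way to its product bond order. These two changes are less synchronous than the forecaster guessed, with C1-C8 further along at the saddle point. N2-C9 has covered 30% of the way to its product bond order. Along the path N2-C9 lags behind C9-C8, and along the path N2-C9 lags behind C1-C8. The three forming and breaking bonds have made 52% of their change in bond order on average at the transition state, with a synchronicity of 0.72 at the transition state. The path has a single stage. The blind forecast that the transition state would be central holds: this is a central transition state.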